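`CC(C)/[CH:5]=[S+:1]/[O-:8].CC(C)(C)[C:9]#[CH:4]>>CC(C)[C@H:5]1[S:1][O:8][CH:4]=[C:9]1C(C)(C)C`

`CC(C)/[CH:5]=[S+:1]/[O-:8].Fc1cccc([C:9]#[CH:4])c1>>CC(C)[C@@H:5]1[S:1][O:8][CH:4]=[C:9]1c1cccc(F)c1`

As drawn, from left to right, either reaction is a 1,3-dipolar cycloaddition of a sulfine (a thiocarbonyl oxide) to an alkyne.

What stays the same in both members is the sulfine, `CC(C)/[CH:5]=[S+:1]/[O-:8]`: a carbon, C5, double-bonded to sulfur S1, with oxygen O8 on the sulfur, drawn with a positive charge on S1 and a negative charge on O8. C5 carries one hydrogen and an isopropyl group. The other partner is a terminal alkyne in both: C4 carries a hydrogen and is triple-bonded to C9. In the tert-butyl member that alkyne is `CC(C)(C)[C:9]#[CH:4]`, and in the 3-fluorophenyl member it is `Fc1cccc([C:9]#[CH:4])c1`.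

The bond work is the same for both members. Two bonds form, C5-C9 and O8-C4. C5-S1 drops to a single bond, and C9-C4 drops to a double bond. None of the drawn bonds breaks.

The one group that is changed is the substituent on C9, so it sits directly on an atom that takes a new bond. The tert-butyl member has a tert-butyl group there, a carbon bearing three methyl groups. The 3-fluorophenyl member has a benzene ring there, with a fluorine meta to the ring carbon bonded to C9.

Each product is a neutral five-membered ring running S1, O8, C4, C9, C5 and back to S1. The isopropyl group stays on C5, and the changed group stays on C9.

Which barrier is the lower is said only for gaps over 1.0 kcal/mol; both kinds of energy are asked on one set of geometries, optimised at B3LYP-D3(BJ)/def2-SVP, with the harmonic frequencies from there; the numbers compared are barriers at B3LYP-D3(BJ)/def2-SVP in the gas phase; a barrier means, for both members, the height above the separated molecules; a free energy here means 298.15 K and an ideal gas at 1 atm for every molecule; from two separated molecules a barrier in free energy also counts the free motion that is lost when the two move as one at the saddle point, which the electronic energy leaves out. In electronic energy one finds a barrier of 14.9 kcal/mol for the tert-butyl member and of 9.4 kcal/mol for the 3-fluorophenyl member, a gap of 5.5 kcal/mol with the 3-fluorophenyl member as the lower. The barriers in free energy are 28.8 kcal/mol for the tert-butyl member and 23.1 kcal/mol for the 3-fluorophenyl member; the 3-fluorophenyl member's is the lower by 5.7 kcal/mol. The tert-butyl member's barrier moves by +13.9 kcal/mol from electronic energy to free energy, the 3-fluorophenyl member's by +13.7 kcal/mol; the 3-fluorophenyl member's barrier less the tert-butyl member's makes a gap of -5.5 kcal/mol before the change and of -5.7 kcal/mol after, a move of 0.2 kcal/mol. Among 562 counted pairs that 457 reactions of the class form, the same change of the kind of energy moves a barrier by 13.5 kcal/mol in the median and a pair's gap by 0.4 kcal/mol, sizes without sign; eight of ten gaps move by 0.7 kcal/mol or less; counted over the 276 pairs whose gap is called in electronic energy: the same order in free energy in 221, the other order in none, too close to call in 55; the count holds this pair too. Turning to a further pair of the class, the gap in electronic energy carries over to free energy as it is, within 0.7 kcal/mol in eight cases of ten; a barrier by itself moves by 13.5 kcal/mol in the median, at least twice as far as a gap (0.4 kcal/mol); these numbers are on the change of the kind of energy alone, not on how true the harmonic treatment is. Worked on this pair: a move of 0.2 kcal/mol, within the 0.7 kcal/mol that eight of ten keep; the pair's order holds: the 3-fluorophenyl member has the lower barrier in electronic energy and in free energy.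

How often such an estimate holds was counted on some computed cases of the class; for further cases it may hold less often.

The def2-SVP basis is too small for the bonds of oxidised sulfur. With the geometries unchanged, a better level, ωB97M-V/def2-TZVP, gives electronic barriers of 25.9 kcal/mol for the tert-butyl member and 20.7 kcal/mol for the 3-fluorophenyl member.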